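`CC(C)(C)[CH:4]=[C:5]=O.COC=[C:8]=[O:3]`

What actually changes when these two ketenes meet, and how far does the barrier of that step depend on the calculation behind it?

A tert-butyl group sits on C4 and a methoxy group on the carbon next to C8 in the reaction as drawn: `CC(C)(C)[CH:4]=[C:5]=O.COC=[C:8]=[O:3]>>CO/C=[C:8]1\[C@@H:4](C(C)(C)C)[C:5](=O)[O:3]1`. As drawn, from left to right, this step is a [2+2] cycloaddition of two ketenes to a 4-alkylidene beta-lactone (the diketene type).

Let us take the molecules one at a time. The ketene `CC(C)(C)[CH:4]=[C:5]=O` has C4 as its end carbon, bearing one hydrogen and the tert-butyl group. C4 is double-bonded to the central carbon C5, and C5 is double-bonded to its own oxygen. The ketene `COC=[C:8]=[O:3]` has a end carbon bearing one hydrogen and the methoxy group. That carbon is double-bonded to the central carbon C8, and C8 is double-bonded to O3.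

Now look at which atoms take part. From the tert-butyl ketene come C4 and C5, the two carbons of its carbon-carbon double bond. From the methoxy ketene come C8 and O3, the two atoms of its carbon-oxygen double bond. The two molecules therefore meet through different kinds of double bond.

Two bonds form. C4-C8 joins the end carbon of the tert-butyl ketene to the central carbon of the methoxy ketene. C5-O3 joins the central carbon of the tert-butyl ketene to the oxygen of the methoxy ketene. C4-C5 drops to a single bond, and C8-O3 drops to a single bond.

What is new in `CO/C=[C:8]1/[O:3][C:5](=O)[C@@H:4]1C(C)(C)C` is a four-membered ring of C4, C5, O3 and C8. C4 is now a stereocentre bearing its hydrogen and the tert-butyl group, C5 bears the carbonyl oxygen outside the ring, and C8 bears an outer double bond to the methoxy-bearing carbon.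

Electronic energies in the gas phase, barriers from the separated molecules; both levels on geometries from B3LYP-D3(BJ)/def2-SVP. This step's barrier reads 14.4 kcal/mol at M06-2X/def2-TZVP and 13.8 kcal/mol at ωB97M-V/def2-TZVP, a move by -0.6 kcal/mol. That move has a median of -0.9 kcal/mol in its class (266 steps computed alike) and runs from -1.8 kcal/mol to -0.3 kcal/mol in eight of ten: this step lies inside that span. The barrier at M06-2X/def2-TZVP with the class's median added came within 0.9 kcal/mol of the barrier at ωB97M-V/def2-TZVP in eight of ten or more of these steps: allow for as much on a next step of the class. Held against this step: the sum, 13.5 kcal/mol, lies 0.3 kcal/mol from the barrier at ωB97M-V/def2-TZVP, 13.8 kcal/mol: inside the allowance.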